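Notes to self on this rearrangement, starting from the drawing of `C=[C:1](N)/[N+:8]([O-:7])=[N:4]/C`. C1 is an alkene carbon that carries a terminal methylene group, an amino group and the nitrogen N8. N8 bears the formal positive charge, holds the negatively charged oxygen O7, and is double-bonded to N4. N4 carries a methyl group. In the product `C=[C:1](N)[N:4](C)[N:8]=[O:7]`, C1 keeps its methylene and amino groups but now sits on N4, and N4 still holds its methyl group and is singly bonded to N8.

Bookkeeping for the step: N4-C1 forms and C1-N8 breaks. The carbon group moves from one nitrogen to its neighbour. N8-O7 rises to a double bond in the drawn product, and the formal charges on N8 and O7 are gone there. The atoms C1, N8 and N4 are the ones that trade bonds, with O7 attached to N8 throughout.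

The saddle point and the minima on both sides of it were optimised at B3LYP-D3(BJ)/def2-SVP, and the other levels are single points on those geometries. Convention for the energies: what follows is electronic energy at B3LYP-D3(BJ)/def2-SVP in the gas phase wherever nothing else is named, with each barrier counted from the minimum at the reactant end of the path.

Questions to keep in mind. How high is the climb for moving C1 from N8 to N4? How does the number differ when the level is changed on those geometries? How does the energy of the product end compare with that of the reactant end at each level?

Shifts come before the absolute values. Taking the level with the same basis set to begin with, set against B3LYP-D3(BJ)/def2-SVP, B3LYP/def2-SVP//B3LYP-D3(BJ)/def2-SVP moves the barrier, counted from the minimum at the reactant end of the path, by 0.1 kcal/mol, which counts as about the same, both in electronic energy in the gas phase. For the triple-zeta level that has a shift worked out, set against B3LYP-D3(BJ)/def2-SVP, ωB97M-V/def2-TZVP//B3LYP-D3(BJ)/def2-SVP lowers the barrier, counted from the minimum at the reactant end of the path, by 1.7 kcal/mol, both in electronic energy in the gas phase.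

Now the barriers themselves, in the same order of levels: on the geometries optimised at B3LYP-D3(BJ)/def2-SVP, the saddle point's and those of the minima on both sides, the barrier in electronic energy above the minimum at the reactant end of the path in the gas phase comes to 54.6 kcal/mol at B3LYP-D3(BJ)/def2-SVP, 54.7 kcal/mol at B3LYP/def2-SVP, 53.6 kcal/mol at M06-2X/def2-TZVP and 52.9 kcal/mol at ωB97M-V/def2-TZVP.

The reaction energies get their own paragraph. At the geometry's own level the calculation finds a reaction energy in electronic energy between the minima at the two ends of the path at B3LYP-D3(BJ)/def2-SVP in the gas phase that comes to -7.9 kcal/mol. Next I note a reaction energy in electronic energy between the minima at the two ends of the path at B3LYP/def2-SVP//B3LYP-D3(BJ)/def2-SVP in the gas phase that comes to -7.2 kcal/mol. Then there is a reaction energy in electronic energy between the minima at the two ends of the path at M06-2X/def2-TZVP//B3LYP-D3(BJ)/def2-SVP in the gas phase that comes to -8.8 kcal/mol. The remaining entry is a reaction energy in electronic energy between the minima at the two ends of the path at ωB97M-V/def2-TZVP//B3LYP-D3(BJ)/def2-SVP in the gas phase that comes to -8.9 kcal/mol.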